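The ring in which the bonds change holds six atoms at the saddle point, and its members can be read from the labels of the reaction `C/[CH:4]=[CH:1]\[CH:3]=[CH2:7].Clc1ccccc1[CH:2]=[O:8]>>C[C@@H:4]1[CH:1]=[CH:3][CH2:7][C@@H:2](c2ccccc2Cl)[O:8]1`. As drawn, from left to right, this step is a hetero-Diels-Alder reaction of a diene with a heterodienophile. The shape of this transition state is endo.

Which atoms make up the ring? C7, C3, C1 and C4 belong to the chain of `C=C/C=C\C`, and C2 and O8 belong to the aldehyde group of `O=Cc1ccccc1Cl`.

Which bonds form? C7, the methylene end of the chain, meets C2, and C7-C2 forms. C4, the carbon with the methyl group, meets O8, and C4-O8 forms.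

What becomes of the double bonds of the starting molecules? C2-O8 drops to a single bond. C1-C4 drops to a single bond, C7-C3 drops to a single bond, and C3-C1 rises to a double bond. The product is `C[C@@H:4]1[CH:1]=[CH:3][CH2:7][C@@H:2](c2ccccc2Cl)[O:8]1`, a six-membered ring containing oxygen, with the methyl group on C4 and the chlorophenyl group on C2.

Where do the structures come from? The saddle point and the minima on both sides were optimised at B3LYP-D3(BJ)/def2-SVP, and every other level in this text is a single point on those geometries. What remains open is how high the saddle point stands, and what each level gives for it.

Take the geometry's own level. The level is B3LYP-D3(BJ)/def2-SVP in the gas phase, the energies are given in electronic energy and a barrier is counted from the separated molecules, unless something else is named. For this saddle point the calculation finds a barrier of 20.1 kcal/mol above the separated molecules, in electronic energy at B3LYP-D3(BJ)/def2-SVP in the gas phase. The whole step comes with a reaction energy of -25.5 kcal/mol between the separate, relaxed molecules of the two sides, in electronic energy at B3LYP-D3(BJ)/def2-SVP in the gas phase.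

What does M06-2X/6-311+G(d,p) give for the same structures? Its single points yield a barrier of 24.0 kcal/mol above the separated molecules, in electronic energy at M06-2X/6-311+G(d,p)//B3LYP-D3(BJ)/def2-SVP in the gas phase. For the whole step they yield a reaction energy of -29.0 kcal/mol between the separate, relaxed molecules of the two sides, in electronic energy at M06-2X/6-311+G(d,p)//B3LYP-D3(BJ)/def2-SVP in the gas phase. Set against B3LYP-D3(BJ)/def2-SVP, M06-2X/6-311+G(d,p)//B3LYP-D3(BJ)/def2-SVP raises the barrier, counted from the separated molecules, by 3.9 kcal/mol; both barriers are in electronic energy in the gas phase.

What of a third level, ωB97X-D/def2-SVP, which shares its basis set with the level of the geometry? Here the single points yield a barrier of 24.1 kcal/mol above the separated molecules, in electronic energy at ωB97X-D/def2-SVP//B3LYP-D3(BJ)/def2-SVP in the gas phase. The two sides of the reaction are separated by a reaction energy of -31.7 kcal/mol between the separate, relaxed molecules of the two sides, in electronic energy at ωB97X-D/def2-SVP//B3LYP-D3(BJ)/def2-SVP in the gas phase. Set against B3LYP-D3(BJ)/def2-SVP, ωB97X-D/def2-SVP//B3LYP-D3(BJ)/def2-SVP raises the barrier, counted from the separated molecules, by 4.0 kcal/mol; both barriers are in electronic energy in the gas phase.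

And with that functional kept and the basis set exchanged, at ωB97X-D/def2-TZVP, what stands at the saddle point? The computed value is a barrier of 27.9 kcal/mol above the separated molecules, in electronic energy at ωB97X-D/def2-TZVP//B3LYP-D3(BJ)/def2-SVP in the gas phase. The whole step now comes with a reaction energy of -25.7 kcal/mol between the separate, relaxed molecules of the two sides, in electronic energy at ωB97X-D/def2-TZVP//B3LYP-D3(BJ)/def2-SVP in the gas phase. Set against B3LYP-D3(BJ)/def2-SVP, ωB97X-D/def2-TZVP//B3LYP-D3(BJ)/def2-SVP raises the barrier, counted from the separated molecules, by 7.8 kcal/mol; both barriers are in electronic energy in the gas phase.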